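The nitrone `C/[CH:3]=[N+:9](/C)[O-:4]` carries a methyl group and a hydrogen on C3 and a methyl group on N9, and the nitrile `CCS(=O)(=O)[C:1]#[N:6]` carries an ethylsulfonyl group on C1, with no substituent on N6. The product as drawn is `CCS(=O)(=O)[C:1]1=[N:6][C@H:3](C)[N:9](C)[O:4]1`. The step drawn here, read from left to right, is a 1,3-dipolar cycloaddition of a nitrone to a nitrile.

On the left, N9 bears a formal positive charge and O4 a formal negative charge. C3-N9 is drawn as a double bond and N6-C1 as a triple bond. Two bonds form: C3-N6 joins the carbon of the nitrone to the nitrogen of the nitrile, and O4-C1 joins the oxygen of the nitrone to the carbon of the nitrile. No bond is drawn as broken outright. C3-N9 drops to a single bond, and N6-C1 is drawn as a double bond on the right. The product is neutral, with no formal charge on N9 or O4. The new ring has five atoms: C1, N6, C3, N9 and O4. C1 now has sulfur, N6 and O4 as its neighbours. C3, bearing hydrogen, methyl, N6 and N9, is a stereocentre, and the product is drawn as one configuration.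

One set of geometries, optimised at B3LYP-D3(BJ)/def2-SVP, serves both levels; by reaction energy is meant the difference between the separate, relaxed molecules of the two sides; the energies are electronic, in the gas phase. This step's reaction energy reads -31.4 kcal/mol at M06-2X/def2-TZVP and -33.1 kcal/mol at ωB97M-V/def2-TZVP: a shift of -1.7 kcal/mol. Within the class, over 67 counted steps, the median shift is -1.9 kcal/mol, with eight of ten between -2.5 kcal/mol and -1.3 kcal/mol; this step is among those counted and lies inside that span. For a further step of this class, its reaction energy at M06-2X/def2-TZVP less 1.9 kcal/mol stands for the one at ωB97M-V/def2-TZVP, usually to within 0.6 kcal/mol, that span's farthest reach from its median; such a margin covers the move from one level to the other and says nothing of the error left at the second. Applied to this step, the rule turns -31.4 kcal/mol into -33.3 kcal/mol (less 1.9 kcal/mol), where ωB97M-V/def2-TZVP gives -33.1 kcal/mol, a gap of 0.2 kcal/mol, inside the margin.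

How often such an estimate holds was counted on some computed cases of the class; for further cases it may hold less often.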